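The drawing to read is `C[C:2](C)=[N+:9]=[N-:3].COC(=O)C[C:1]#[CH:6]>>COC(=O)C[C:1]1=[CH:6][C:2](C)(C)[N:9]=[N:3]1`. On the diazo side, C2 carries two methyl groups and is joined to N9, which is joined to the end nitrogen N3. On the alkyne side, C6 carries a lone hydrogen, while C1 carries a methylene group, and that methylene is joined to the carbon of the methyl ester. Two bonds form, C2-C6 and N3-C1, while C1-C6 drops from a triple to a double bond and C2-N9 drops to a single bond. The product is a ring of five atoms, and C2 keeps both of its methyl groups.

As drawn, from left to right, this step is a 1,3-dipolar cycloaddition of a diazo compound to an alkyne.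

The forecaster reasoned that the two methyl groups should push up the filled orbital of the diazo compound. It expected only a mild pull from the ester group one methylene away from C1. The forecaster thought that bending the linear triple bond should cost energy. The forecaster concluded that the barrier should come from a balance of these effects. For the overall energy, the forecaster reasoned that trading two pi bonds for two sigma bonds should release energy. It expected the loss of charge separation in the diazo compound to add to that. It thought that the carbon bearing two methyl groups should hold the release back somewhat.

How high is the climb? What follows is electronic energy at ωB97M-V/def2-TZVP on geometries from B3LYP-D3(BJ)/def2-SVP in the gas phase, with each barrier counted from the separated molecules, wherever nothing else is named. The calculation finds an 11.5 kcal/mol barrier above the separated molecules, in electronic energy at ωB97M-V/def2-TZVP//B3LYP-D3(BJ)/def2-SVP in the gas phase. The blind forecast of 15.0 kcal/mol for the barrier in electronic energy above the separated molecules at ωB97M-V/def2-TZVP//B3LYP-D3(BJ)/def2-SVP in the gas phase was 3.5 kcal/mol too high.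

Other methods can be tried on the very same structures. One set of structures, the saddle point and the minima on both sides as optimised at B3LYP-D3(BJ)/def2-SVP, gives a barrier in electronic energy above the separated molecules in the gas phase of 8.9 kcal/mol at B3LYP-D3(BJ)/def2-SVP, 13.1 kcal/mol at M06-2X/def2-TZVP, 12.0 kcal/mol at ωB97X-D/6-311+G(d,p), 11.9 kcal/mol at ωB97X-D/def2-SVP and 11.5 kcal/mol at ωB97M-V/def2-TZVP. Taking the method of the geometry as the starting mark, going from B3LYP-D3(BJ)/def2-SVP to M06-2X/def2-TZVP//B3LYP-D3(BJ)/def2-SVP, in electronic energy in the gas phase, raises the barrier, counted from the separated molecules, by 4.2 kcal/mol. On the same footing, going from B3LYP-D3(BJ)/def2-SVP to ωB97X-D/6-311+G(d,p)//B3LYP-D3(BJ)/def2-SVP, in electronic energy in the gas phase, raises the barrier, counted from the separated molecules, by 3.1 kcal/mol. And in the same way, going from B3LYP-D3(BJ)/def2-SVP to ωB97X-D/def2-SVP//B3LYP-D3(BJ)/def2-SVP, in electronic energy in the gas phase, raises the barrier, counted from the separated molecules, by 3.0 kcal/mol.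

That leaves the finished ring, `COC(=O)CC1=CC(C)(C)N=N1`, and what it is worth. The step delivers a reaction energy that comes to -62.5 kcal/mol between the separate, relaxed molecules of the two sides, in electronic energy at ωB97M-V/def2-TZVP//B3LYP-D3(BJ)/def2-SVP in the gas phase. The blind forecast of -45.0 kcal/mol for the reaction energy in electronic energy between the separate, relaxed molecules of the two sides at ωB97M-V/def2-TZVP//B3LYP-D3(BJ)/def2-SVP in the gas phase was 17.5 kcal/mol too high. The ring closure comes with a reaction energy that comes to -55.6 kcal/mol between the minima at the two ends of the path, in electronic energy at ωB97M-V/def2-TZVP//B3LYP-D3(BJ)/def2-SVP in the gas phase. The same path also carries a reaction energy that comes to -49.6 kcal/mol between the minima at the two ends of the path, in electronic energy at B3LYP-D3(BJ)/def2-SVP in the gas phase.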